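`COC[C:8]1=[CH:4][CH:7]=[CH:2][C@H:9]1[SiH3:1]`

The reactant is a ring of five carbon atoms with two double bonds in it and one saturated ring atom. That saturated atom is C9. It carries the silyl group and a hydrogen, and Si1 carries three hydrogens of its own. C9 has two ring neighbours. C8 bears the methoxymethyl group and forms a double bond to C4. C2 bears a hydrogen and forms a double bond to C7. C7 and C4 are joined by a single bond, which closes the ring.

The reaction as drawn is `COC[C:8]1=[CH:4][CH:7]=[CH:2][C@H:9]1[SiH3:1]>>COC[C:8]1=[CH:9][C@H:2]([SiH3:1])[CH:7]=[CH:4]1`.

As drawn, from left to right, this step is a [1,5]-sigmatropic shift of a silyl group around a cyclopentadiene ring.

Reading the two sides against each other gives the bonds that change. Si1-C2 forms and Si1-C9 breaks. C9-C8 rises to a double bond, C7-C4 rises to a double bond, C2-C7 drops to a single bond and C4-C8 drops to a single bond. C9 and C2 are directly bonded in the ring, and that link is drawn single on both sides. On the right, C2 is the saturated ring atom, with the silyl group and a hydrogen. The methoxymethyl group stays on C8, and the ring still has five carbon atoms.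

The structures leave the path itself open. How high is the barrier, where does the transition state lie, and how do the two bonds at silicon change relative to each other?

Unless something else is named, an energy here is an electronic energy at B3LYP-D3(BJ)/def2-SVP in the gas phase, and a barrier is counted from the minimum at the reactant end of the path. By bond order is meant the Wiberg bond order in the IAO basis, by charge the IAO charge.

Take the path from its reactant end. What there is to look at is Si1 with its two ring carbons: the bond to C9 that must break and the bond to C2 that must form. 2% into the stretch of the path in which the bonds change, the electronic energy at B3LYP-D3(BJ)/def2-SVP in the gas phase stands at 3.0 kcal/mol above the minimum at the reactant end of the path; Si1-C2 is 2.58 Å long (bond order 0.07), Si1-C9 is 1.94 Å long (0.78).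

How high is the pass between the two ring positions? The climb comes out as a 15.7 kcal/mol barrier in electronic energy above the minimum at the reactant end of the path at B3LYP-D3(BJ)/def2-SVP in the gas phase. Beside it stands a 13.5 kcal/mol barrier in electronic energy above the minimum at the reactant end of the path at ωB97M-V/def2-TZVP//B3LYP-D3(BJ)/def2-SVP in the gas phase.

Where on the path is that highest point? The transition state lies at 47% of the stretch of the path in which the bonds change, and judged by how far the bond changes have come, the transition state is central.

What shape does the path have on its way through this point? The path runs in one stage.

That leaves the two bonds at silicon. Do they change together, or one after the other? Si1-C2 is half changed at 46% of the stretch of the path in which the bonds change, and Si1-C9 is half changed at 46% of that stretch.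

Past the transition state there is one more place to look. The bonds from Si1 to C9 and to C2 are again the ones to read. 99% into the stretch of the path in which the bonds change, the electronic energy at B3LYP-D3(BJ)/def2-SVP in the gas phase stands at 5.5 kcal/mol above the minimum at the reactant end of the path; Si1-C2 is 1.94 Å long (bond order 0.77), Si1-C9 is 2.60 Å long (0.07).

The point at 99% of that stretch is not the path's end: its energy stands 3.3 kcal/mol above the minimum at the product end of the path. The calculation gives a 2.2 kcal/mol reaction energy in electronic energy between the minima at the two ends of the path at B3LYP-D3(BJ)/def2-SVP in the gas phase.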